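The bonds to be made in `CC[C:8]#[N+:5][CH2-:2].COC[CH:9]=[CH2:6]>>CC[C:8]1=[N:5][CH2:2][CH2:6][C@H:9]1COC` are C8-C9 and C2-C6, and none has to be broken outright; C9-C6 drops to a single bond. The left partner, `[CH2-:2][N+:5]#[C:8]CC`, reads as follows from its ethyl end: the ethyl group stands on C8, C8 is joined by a triple bond to N5, which bears a formal positive charge, and N5 carries C2, a methylene carbon with a formal negative charge. This is a nitrile ylide, and its three-atom chain C8, N5, C2 has two ends open for bonding, C8 and C2. The other partner, `[CH2:6]=[CH:9]COC`, is an allyl methyl ether: a terminal alkene whose methylene end is C6 and whose inner carbon C9 bears the methoxymethyl group.

In the product as drawn, C8 is joined to C9, the carbon with the substituent, and C2 is joined to the methylene end C6. Joining both ends of one chain to both carbons of the alkene closes a ring, and counting around it in `CC[C:8]1=[N:5][CH2:2][CH2:6][C@H:9]1COC` gives five atoms: C8, N5, C2, C6 and C9. The substituents stand on neighbouring ring atoms: the ethyl group remains on C8, and the methoxymethyl group remains on C9, now a stereocentre with one hydrogen. C2 and C6 are both methylene carbons. The triple bond drawn at N5 appears in the product as a double bond within the ring, so the ring is a cyclic imine. C2-N5 is drawn as a single bond on both sides of the arrow. The formal charges of the ylide are gone from the product, and no atom is lost: the product is an adduct of the two partners. The drawings fix which atoms are joined; they carry no energy.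

Each number in a solvent rests on single points at the gas-phase geometries, in electronic energy at B3LYP-D3(BJ)/def2-SVP, and is set against the gas phase; the barrier is counted from the complex of the two partners; up to 0.5 kcal/mol counts as about the same. The calculation finds a barrier of 7.3 kcal/mol in the gas phase. For acetonitrile, the conductor-like model raises the barrier by 1.3 kcal/mol; SMD raises it by 1.2 kcal/mol. For toluene, the conductor-like model raises the barrier by 0.8 kcal/mol; SMD raises it by 0.5 kcal/mol: the second counts as about the same as in the gas phase. Acetonitrile and toluene leave the barrier about where the other does, 0.5 kcal/mol apart, both in the conductor-like model. Charges are IAO charges. The labelled atoms are C8, N5 and C2 of the ylide chain and C9 and C6 of the alkene, and at them C8-C9 and C2-C6 form and C9-C6 drops to a single bond. Signs aside, the labelled atoms bear about as much charge at the transition state as at the reactant end of the path. In every 100 steps computed alike whose labelled atoms bear about as much charge, signs aside, at the transition state, acetonitrile in the conductor-like model lowers the barrier in 51, raises it in 16 and leaves it about the same in 33: this step belongs to the 16 with the higher barrier; in SMD acetonitrile raises this step's barrier.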